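Start with the drawing alone: `C[CH2:5][OH:6].C/[N:8]=[CH:9]/c1ccoc1>>C[CH:5]=[O:6].C[NH:8][CH2:9]c1ccoc1`. On the alcohol, C5 carries a methyl group, H5 and O6, and H6 sits on O6. In the imine, N8 carries a methyl group, and C9, joined to N8 by the double bond, carries a five-membered ring with one oxygen atom. As drawn, from left to right, this step is an uncatalysed transfer of two hydrogens from an alcohol to an imine. H5-C9 forms and H6-N8 forms, while H5-C5 breaks and O6-H6 breaks. C5-O6 rises to a double bond and C9-N8 drops to a single bond.

That much the structures settle. Three questions stay open: how high does the saddle point stand, how do the two sides compare in energy, and how far does each answer depend on the level?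

A sceptic asks next where the structures come from. The saddle point and the minima on both sides were optimised at B3LYP-D3(BJ)/def2-SVP, and every other level named below is a single point on those geometries. Here the level is B3LYP-D3(BJ)/def2-SVP in the gas phase, energies are told in electronic energy and a barrier is measured from the separated molecules, save where something else is named.

So what does the geometry's own level say? The calculation gives a barrier of 20.0 kcal/mol at B3LYP-D3(BJ)/def2-SVP in the gas phase, in electronic energy, above the separated molecules, and beside it a -2.2 kcal/mol reaction energy at B3LYP-D3(BJ)/def2-SVP in the gas phase, in electronic energy, between the separate, relaxed molecules of the two sides.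

What does the same functional return on another basis set? Take B3LYP-D3(BJ)/6-31G(d). On those geometries, the answer is a barrier of 21.9 kcal/mol at B3LYP-D3(BJ)/6-31G(d)//B3LYP-D3(BJ)/def2-SVP in the gas phase, in electronic energy, above the separated molecules and a -2.4 kcal/mol reaction energy at B3LYP-D3(BJ)/6-31G(d)//B3LYP-D3(BJ)/def2-SVP in the gas phase, in electronic energy, between the separate, relaxed molecules of the two sides. In electronic energy in the gas phase, the change from B3LYP-D3(BJ)/def2-SVP to B3LYP-D3(BJ)/6-31G(d)//B3LYP-D3(BJ)/def2-SVP raises the barrier, counted from the separated molecules, by 1.9 kcal/mol.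

And on a third basis set, B3LYP-D3(BJ)/def2-TZVP? Here the answer is a barrier of 25.2 kcal/mol at B3LYP-D3(BJ)/def2-TZVP//B3LYP-D3(BJ)/def2-SVP in the gas phase, in electronic energy, above the separated molecules, alongside a -0.7 kcal/mol reaction energy at B3LYP-D3(BJ)/def2-TZVP//B3LYP-D3(BJ)/def2-SVP in the gas phase, in electronic energy, between the separate, relaxed molecules of the two sides. In electronic energy in the gas phase, the change from B3LYP-D3(BJ)/def2-SVP to B3LYP-D3(BJ)/def2-TZVP//B3LYP-D3(BJ)/def2-SVP raises the barrier, counted from the separated molecules, by 5.2 kcal/mol.

Which numbers belong to B3LYP/6-31G(d)? On the same geometries, the calculation returns a barrier of 29.4 kcal/mol at B3LYP/6-31G(d)//B3LYP-D3(BJ)/def2-SVP in the gas phase, in electronic energy, above the separated molecules, with a -1.8 kcal/mol reaction energy at B3LYP/6-31G(d)//B3LYP-D3(BJ)/def2-SVP in the gas phase, in electronic energy, between the separate, relaxed molecules of the two sides. In electronic energy in the gas phase, the change from B3LYP-D3(BJ)/def2-SVP to B3LYP/6-31G(d)//B3LYP-D3(BJ)/def2-SVP raises the barrier, counted from the separated molecules, by 9.4 kcal/mol.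

What does another functional report, M06-2X/6-31G(d)? On those geometries it brings a barrier of 27.7 kcal/mol at M06-2X/6-31G(d)//B3LYP-D3(BJ)/def2-SVP in the gas phase, in electronic energy, above the separated molecules and a -2.5 kcal/mol reaction energy at M06-2X/6-31G(d)//B3LYP-D3(BJ)/def2-SVP in the gas phase, in electronic energy, between the separate, relaxed molecules of the two sides. In electronic energy in the gas phase, the change from B3LYP-D3(BJ)/def2-SVP to M06-2X/6-31G(d)//B3LYP-D3(BJ)/def2-SVP raises the barrier, counted from the separated molecules, by 7.7 kcal/mol.

One level remains to be asked, PBE0-D3(BJ)/def2-SVP. Its answer is a barrier of 18.7 kcal/mol at PBE0-D3(BJ)/def2-SVP//B3LYP-D3(BJ)/def2-SVP in the gas phase, in electronic energy, above the separated molecules, next to a -2.8 kcal/mol reaction energy at PBE0-D3(BJ)/def2-SVP//B3LYP-D3(BJ)/def2-SVP in the gas phase, in electronic energy, between the separate, relaxed molecules of the two sides. In electronic energy in the gas phase, the change from B3LYP-D3(BJ)/def2-SVP to PBE0-D3(BJ)/def2-SVP//B3LYP-D3(BJ)/def2-SVP lowers the barrier, counted from the separated molecules, by 1.3 kcal/mol.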